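`CO[B:7](OC)[CH2:4]/[CH:3]=[CH:5]/Cl.FC(F)C[CH:1]=[O:6]`

Bonds to make and break in this one: C5-C1, B7-O6 and C4-B7, in this reaction: `CO[B:7](OC)[CH2:4]/[CH:3]=[CH:5]/Cl.FC(F)C[CH:1]=[O:6]>>CO[B:7](OC)[O:6][C@H:1](CC(F)F)[C@@H:5](Cl)[CH:3]=[CH2:4]`. As drawn, from left to right, this step is an allylboration of an aldehyde.

The left side has two molecules. One is `CO[B:7]([CH2:4]/[CH:3]=[CH:5]/Cl)OC`, a boronic ester: B7 carries two methoxy groups and the methylene carbon C4. C4 is joined to C3, and C3 has a double bond to C5, which bears one chlorine and one hydrogen. The chlorine and C4 are drawn trans across that double bond. The other molecule is `[O:6]=[CH:1]CC(F)F`, an aldehyde: C1 has its hydrogen, a double bond to O6, and a methylene group bonded to a carbon with two fluorines.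

The right side is one molecule, `[CH2:4]=[CH:3][C@H:5](Cl)[C@@H:1](CC(F)F)[O:6][B:7](OC)OC`. C5-C1 forms, joining the chlorine-bearing carbon to the aldehyde carbon. B7-O6 forms and C4-B7 breaks: B7 passes from C4 to O6 and ends up with three oxygens on it, a borate ester. O6-C1 drops to a single bond, and C1 now holds O6, its hydrogen, C5 and the fluorinated chain. C5-C3 drops to a single bond and C3-C4 rises to a double bond, with C4 now a methylene end of a vinyl group on C5. C5 holds the chlorine, a hydrogen, C3 and C1. C1 and C5 are both stereocentres, each drawn with a defined configuration.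

The two levels differ in how the energy is computed, not in the structures: the geometries are those of B3LYP-D3(BJ)/def2-SVP; each reaction energy is taken between the separate, relaxed molecules of the two sides; the energies are electronic, in the gas phase. The reaction energy of this step is -49.1 kcal/mol at B3LYP-D3(BJ)/def2-SVP, -46.2 kcal/mol at ωB97M-V/def2-TZVP, a shift of +2.9 kcal/mol. Within the class, over 98 counted steps, the shift has a median of +2.0 kcal/mol, eight of ten from +0.6 kcal/mol to +2.9 kcal/mol; among those counted, this step lies at the upper end of that span. As to a further step of the class, the class's rule gives that step's reaction energy at ωB97M-V/def2-TZVP as the one at B3LYP-D3(BJ)/def2-SVP plus 2.0 kcal/mol, allowing 1.4 kcal/mol, as far as that span reaches from the median; that margin is on the change of level alone. Applied to this step, the rule turns -49.1 kcal/mol into -47.1 kcal/mol (plus 2.0 kcal/mol), where ωB97M-V/def2-TZVP gives -46.2 kcal/mol, 0.9 kcal/mol away, inside the margin.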